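Compound P, `C(c1nc2ccccc2[nH]1)CC(=O)N1[C@H](C([NH:6][c:10]2ccc[cH:4][c:3]2-[c:8]2[c:2](ccc[cH:5]2)[O:1]C)=O)CCC1`, starts at a benzimidazole whose ring carbon between the two nitrogens carries a chain of two methylene groups. That chain ends at a carbonyl on the pyrrolidine nitrogen. The adjacent ring carbon carries a second carbonyl, an amide leading through N6 to C10 of a benzene ring. C3 of that ring is bonded to C8 of a second benzene ring, which also holds the methoxy group through O1, and C8-C3 is the axis.

Compound Q, `c1c(F)ccc(NS(c2cc(c(cc2)Oc2c[c:15]([O:13]C)[c:18]([cH:20]c2)-[n:14]2[cH:16]cn[c:19]2[CH3:17])C#N)(=O)=O)n1`, starts at a fluorinated pyridine and runs through a sulfonamide to a benzene ring bearing a nitrile group. An ether oxygen then leads to a second benzene ring, whose C18 is bonded to N14 of an imidazole, and N14-C18 is the axis. The origin of geometries and energies is a neural network potential, OrbMol v2.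

Both axes are single bonds between aromatic rings, and each has a methoxy group on a benzene ring beside it. They part at the axis itself: compound P joins carbon to carbon between two benzene rings, while compound Q joins a benzene carbon to a ring nitrogen of an imidazole. The step, each time, is the passage of two joined aromatic rings through one plane.

Of the four atoms beside the axis of compound P, C10 bears a nitrogen substituent, C4 bears a hydrogen, C2 bears a methoxy group and C5 bears a hydrogen. Going through the plane brings C2 of compound P past C4 and C5 past C10. Each edge of that passage sets a substituted atom against a hydrogen-bearing one. At the top of the barrier the twist of one ring against the other of compound P comes to 3°; it is about 60° in the starting form and about 60° in the final form. At the top of the barrier the torsion angle C2-C8-C3-C10 of compound P comes to 177°. On the edge where C2 of compound P faces C4, the closest contact at the top of the barrier is O1···H4 at 1.93 Å. On the edge where C5 of compound P faces C10, the closest contact at the top of the barrier is H5···N6 at 2.12 Å. In the starting form C8-C3 of compound P is 1.49 Å, at the top of the barrier 1.51 Å, in the final form 1.49 Å. The angle C8-C3-C4 of compound P goes from 120° in the starting form to 120° at the top of the barrier and to 119° in the final form. A turn about C10-N6 of compound P comes with the motion.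

Gas-phase electronic energy is meant, measured from the first minimum. The step takes a 15.8 kcal/mol barrier for compound P. A single starting conformer stands behind each barrier. Counted from the start, the final form of compound P is 1.1 kcal/mol higher, leaving a return barrier of compound P of 14.7 kcal/mol. The potential aims to copy ωB97M-V/def2-TZVPD.

Of the four atoms beside the axis of compound Q, C16 bears a hydrogen, C19 bears a methyl group, C20 bears a hydrogen and C15 bears a methoxy group. In the flat form of compound Q C19 lines up with C20, and C16 with C15. The pairing recurs here, with a substituted atom and a hydrogen-bearing one on each edge. The twist of one ring against the other of compound Q goes from about 75° in the starting form to 1° at the top of the barrier and to about 70° in the final form. The torsion C19-N14-C18-C15 of compound Q measures 179° at the top of the barrier. At the top of the barrier, where C19 of compound Q meets C20, H17···H20 is down to 1.99 Å. Where C16 of compound Q passes C15, the nearest approach is H16···O13 at 2.03 Å. N14-C18 of compound Q moves from 1.42 Å through 1.43 Å at the top of the barrier to 1.42 Å. The angle C16-N14-C18 of compound Q stays at 126° throughout. The passage then requires a barrier of 10.0 kcal/mol for compound Q. A single saddle point was located per molecule, and more may exist. End minus start of compound Q is 0.2 kcal/mol, too little to call one the lower.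

Which of the two axes asks the dearer passage? Compound P has the higher barrier, 5.8 kcal/mol above that of compound Q. The pyrrolidine and benzimidazole of the amide chain, and the ether arm with its sulfonamide and pyridine, lie well outside the passage itself. These molecules differ in more than the groups next to the axis.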